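`[Pd+:5]<-1([C@@H:6]([CH2:4]c2cc(C(/C=C/c3c(ccc(c3)OC)OC)=O)[nH]c2)C(=O)OC)<-[P:1](C)(CC[P:2]1(C)C)C`

Next to Pd5 sit P1, P2 and C6; C6 bears a methyl ester and is bonded to C4, and C4 bears H4 and a pyrrole ring, which leads on through a ketone and an alkene to a dimethoxyphenyl ring. The step is `[Pd+:5]<-1([C@@H:6]([CH2:4]c2cc(C(/C=C/c3c(ccc(c3)OC)OC)=O)[nH]c2)C(=O)OC)<-[P:1](C)(CC[P:2]1(C)C)C>>[PdH+:5]<-1<-2(<-[CH:4](c3c[nH]c(c3)C(=O)/C=C/c3cc(OC)ccc3OC)=[CH:6]2C(=O)OC)<-[P:2](C)(C)CC[P:1]1(C)C`. What happens here is the loss of a beta hydrogen from a cationic palladium alkyl to the metal. The ligands on Pd5 at the start include bis(dimethylphosphino)ethane. The system carries one positive charge, and no counterion was included. The source of energies and coordinates is OrbMol v2 (a neural network potential). At the start H4 and C4 are held by Pd5 in an agostic contact that is not drawn. In the drawing Pd5-H4 forms while C4-H4 breaks; C4 joins Pd5 as part of the bound alkene. This is a single step of the cycle, from a complex treated as already formed.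

The blind forecast had seen a note on the starting form, the drawing and the kind of step, and no number. The forecaster read the starting cation as already primed, with nothing to rotate or shed, and judged the step a short slide of H4 from C4 onto Pd5, which pointed to a small barrier. The positive charge, in this reading, left the metal electron-hungry and had already stretched C4-H4. The compact diphosphine held a square plane, yet the new hydride had to sit opposite a phosphorus, and pairing two such strong donors across the metal seemed to carry a cost that kept the barrier from vanishing. The electron-rich pyrrole on C4 was thought to support the positive character building there as the hydrogen left, while the ester on C6 was taken to have only a mild net effect, and conjugation of the new alkene with both groups was counted as a further small help. At the saddle point the forecaster pictured H4 as almost a full hydride, with Pd5-H4 near its final length and C4-H4 well stretched.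

OrbMol v2 approximates ωB97M-V/def2-TZVPD, and a small network trained at that level on like steps corrected the electronic energies. Zero-point energy is missing from the electronic energies, and a hydrogen moves in this step. Gas-phase electronic energy is meant, measured from the starting minimum, where nothing else is named. The computation returns a 4.4 kcal/mol barrier in electronic energy. One starting conformer stands behind the barrier. For the barrier in electronic energy the forecast stood at 5.0 kcal/mol, 0.6 kcal/mol too high. The same saddle point carries an activation barrier of 3.2 kcal/mol in free energy (298 K, one atmosphere, low modes after Grimme). The thermal terms stem from the uncorrected potential. The end lies at 0.6 kcal/mol in electronic energy against the start, which counts as level, and in free energy at 298 K the end lies at 0.2 kcal/mol against the start.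

The geometry follows H4 on its way from C4 to Pd5. C4-H4 is 1.19 Å in the reactant form and 1.72 Å in the transition state; for C4-H4 at the saddle point the forecast was 1.47 Å, 0.25 Å too short. Pd5-H4 is 1.60 Å in the transition state and 1.58 Å in the product form; the guess of 1.62 Å for Pd5-H4 in the transition state lay 0.02 Å too long. The carbon pair C6-C4 and Pd5 come next. Pd5-C4 moves from 2.33 Å in the reactant form to 2.30 Å at the saddle. At the transition state Pd5-C6 is 2.14 Å; it is 2.05 Å in the reactant form and 2.29 Å in the product form. At the transition state C6-C4 is 1.41 Å; it is 1.50 Å in the reactant form and 1.37 Å in the product form. The two phosphorus atoms stay on Pd5 at both ends of the step. Pd5-P1 runs from 2.33 Å through 2.28 Å at the saddle to 2.23 Å, and Pd5-P2 goes from 2.25 Å through 2.33 Å at the saddle point to 2.36 Å. On Pd5, C6 lies opposite P1 at the start and the former H4 opposite P2 at the end; forms with the ligands rearranged were not computed. At the end the two groups on the bound alkene stand on opposite sides of the double bond.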